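`COc1ccccc1[N+:5]([BH-:1](C)C)=[CH2:9]>>COc1ccccc1[N:5]([B:1](C)C)[CH3:9]`

`CC(=O)OC[N+:5]([BH-:1](C)C)=[CH2:9]>>CC(=O)OC[N:5]([B:1](C)C)[CH3:9]`

The two reactions shown share their class: either one, taken from left to right as drawn, is a hydride shift from boron to carbon in the Lewis adduct of a borane and an imine.

In the 2-methoxyphenyl member and the acetoxymethyl member alike, the bonds that change lie among the same four atoms: B1, H1, N5 and C9. On the left-hand side of each reaction stands one molecule in which N5 carries a formal positive charge and is double-bonded to the methylene carbon C9. B1 carries a formal negative charge and is bonded to N5, to two methyl groups and to H1. On the right-hand side stands one molecule with no formal charge on N5 or B1. There C9 is a methyl carbon on N5, and B1 has three bonds: to N5 and to its two methyl groups. The right-hand side has one bond that the left-hand side has not: H1-C9 forms. B1-H1 is lost, and C9-N5 drops to a single bond. The one group changed between the members sits on N5 on both sides, on an atom whose bonds change and next to B1 and C9. In the 2-methoxyphenyl member it is a benzene ring joined to N5 through a ring carbon, with a methoxy group on the neighbouring ring carbon. In the acetoxymethyl member it is a methylene carbon joined to N5 and to the single-bonded oxygen of an acetate ester.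

A reaction energy is, for both members, the difference between the reactant and the product, each at its lowest located minimum, left-hand side subtracted from right-hand side; lower means more negative or less positive, and a lower member is named only where the two differ by more than 1.0 kcal/mol; what is compared throughout is the electronic reaction energy in the gas phase; the same structures, those optimised at B3LYP-D3(BJ)/def2-SVP, are used at both levels. The reaction energies at B3LYP/def2-SVP are -38.9 kcal/mol (the 2-methoxyphenyl member) and -40.2 kcal/mol (the acetoxymethyl member), so that the acetoxymethyl member lies 1.3 kcal/mol lower. The 2-methoxyphenyl member's reaction energy at B3LYP-D3(BJ)/def2-SVP amounts to -38.0 kcal/mol, the acetoxymethyl member's to -39.8 kcal/mol: a difference of 1.8 kcal/mol, and the acetoxymethyl member lies lower. The difference, the acetoxymethyl member's reaction energy less the 2-methoxyphenyl member's, is itself a reaction energy: that of a formal exchange, the acetoxymethyl member's reaction run forwards and the 2-methoxyphenyl member's run backwards. The step from B3LYP/def2-SVP to B3LYP-D3(BJ)/def2-SVP changes the reaction energy of the 2-methoxyphenyl member by +0.9 kcal/mol and that of the acetoxymethyl member by +0.4 kcal/mol; with its sign, the difference is -1.3 kcal/mol before and -1.8 kcal/mol after the change, 0.5 kcal/mol apart. Within the class (115 counted pairs from 80 reactions), 0.3 kcal/mol is the median size of a difference's change, 0.4 kcal/mol that of a reaction energy's shift; in eight pairs out of ten the change is 0.6 kcal/mol or less; of 78 pairs with a lower member at B3LYP/def2-SVP, that member is still the lower at B3LYP-D3(BJ)/def2-SVP in 73, the other one in none, and the call is too close in 5; this pair was itself counted. Given a further pair from this class, the difference at B3LYP-D3(BJ)/def2-SVP can be put equal to the one at B3LYP/def2-SVP, a rule that is off by 0.6 kcal/mol or less eight times out of ten; the ranking is kept in 73 of 78 ranked pairs; single reaction energies are shifted more, but less than twice as much: 0.4 kcal/mol against 0.3 kcal/mol in the median; the 0.6 kcal/mol reflects how the differences scatter, not how accurate either level is. Carried over unchanged, this pair's difference would be off by 0.5 kcal/mol, within the 0.6 kcal/mol allowed; the ranking is the same both times: the acetoxymethyl member lies lower at B3LYP/def2-SVP and at B3LYP-D3(BJ)/def2-SVP.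

How often such an estimate holds was counted on some computed cases of the class; for further cases it may hold less often.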